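On seeing `C[CH:8](C)[O:1][CH:9]([OH:6])CN` and its two products, the forecaster thought of a hemiacetal coming apart by an unusual route, one in which a carbon would travel between the oxygens. The drawn structures set out the task. C8 is the central carbon of the isopropyl group and carries two methyl groups. It is bonded to O1, and O1 is bonded to C9, the carbon that also bears the hydroxyl oxygen O6 and the aminomethyl group. On the way to `NC[CH:9]=[O:1]` and `C[CH:8](C)[OH:6]`, C8-O1 breaks, C8-O6 forms, O6-C9 breaks, and C9-O1 rises to a double bond. The reacting atoms C8, O1, C9 and O6 form a ring of four atoms at the transition state.

The forecaster reasoned that handing an alkyl carbon from one oxygen to another should be costly. It pictured C8 as roughly trigonal and partly cationic while lying between the two oxygens, and it expected the ring of four atoms to allow only poor orbital overlap. The forecaster argued that the two methyl groups on C8 would steady this partly positive carbon, and that lone pairs on both oxygens would lend density from either side. The forecaster judged the aminomethyl group to be a spectator. From these considerations it expected a barrier above that of a proton shuttle, yet one that the methyl groups would keep below that of a primary carbon.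

On geometry, the forecaster reasoned that C8 would pass between two chemically alike oxygens while the carbonyl group develops. It therefore expected the two distances from C8 to be almost equal at the transition state, both stretched beyond a normal single bond, and it guessed that the forming bond would be slightly the longer of the two. The forecaster concluded that the transition state should be central.

The optimised structures allow each item to be taken in turn, beginning with the geometry. At the outset the molecule has C8-O1 measuring 1.44 Å at the reactant end of the path and O6-C9 measuring 1.41 Å. The saddle point is identified by a single imaginary frequency of 469i cm-1. For the new bond to the hydroxyl oxygen, the calculation finds C8-O6 measuring 2.15 Å at the transition state; the forecast of 2.02 Å for C8-O6 is 0.13 Å shorter than the calculated value and counts as a hit. The bond being given up by the ether oxygen appears as C8-O1 measuring 2.34 Å. The forecast of 1.95 Å for C8-O1 is 0.39 Å shorter than the calculated value. The guess that the forming bond would be slightly the longer of the two does not hold, as the breaking bond is the longer. The third bond of the set is found with O6-C9 measuring 1.56 Å.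

How far each bond has changed is a separate matter from its length, and it requires a definition: by bond order is meant the Wiberg bond order in the IAO basis, by charge the IAO charge, at B3LYP-D3(BJ)/def2-SVP. In these terms, C8-O1 has covered 75% of the way to its product bond order at the transition state, while C8-O6 has covered 35% of the way to its product bond order. For the bond between the hydroxyl oxygen and the hemiacetal carbon, O6-C9 has covered 25% of the way to its product bond order. The developing carbonyl bond carries a bond order of 1.30 for C9-O1. As for the sequence, along the path C8-O1 changes before C8-O6, and along the path O6-C9 lags behind C8-O1. The charges can be followed on the ether oxygen, which shows a charge of -0.42 e on O1 at the reactant end of the path and a charge of -0.64 e on O1 at the transition state. The migrating carbon has a charge of 0.11 e on C8 at the reactant end of the path and a charge of 0.16 e on C8 at the transition state. Over the whole set, on average the three forming and breaking bonds stand at 45% of their change in bond order. Concerning the place of the saddle point on the path, the blind forecast that the transition state would be central holds: this is a central transition state.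

What remains is the energy, and a convention applies to it: unless something else is named, an energy here is an electronic energy at ωB97M-V/def2-TZVP on geometries from B3LYP-D3(BJ)/def2-SVP in the gas phase, and a barrier is counted from the minimum at the reactant end of the path. The two ends of the path are separated by a reaction energy of 5.1 kcal/mol in electronic energy between the minima at the two ends of the path at ωB97M-V/def2-TZVP//B3LYP-D3(BJ)/def2-SVP in the gas phase. For the climb to the saddle point, the computed result is a barrier in electronic energy above the minimum at the reactant end of the path at ωB97M-V/def2-TZVP//B3LYP-D3(BJ)/def2-SVP in the gas phase that comes to 76.2 kcal/mol. Against that figure, the blind forecast of 48.0 kcal/mol for the barrier in electronic energy above the minimum at the reactant end of the path at ωB97M-V/def2-TZVP//B3LYP-D3(BJ)/def2-SVP in the gas phase lies 28.2 kcal/mol under the calculated value.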